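The bonds to be made and broken are named by the atom labels of the reaction as drawn: `CC(C)(C)[C:4](C(=[OH+])/[CH:5]=[CH:2]/Cl)=[CH2:8]>>CC(C)(C)[C+:4]1C(O)=[CH:5][C@@H:2](Cl)[CH2:8]1`. As drawn, from left to right, this step is a Nazarov cyclisation. One bond forms, C8-C2, and it joins the two ends of an open carbon chain. No bond breaks outright in the drawing: C8-C4 drops to a single bond, and C5-C2 drops to a single bond. The reactant is an open-chain monocation with its formal positive charge drawn on oxygen: the carbonyl oxygen carries a hydrogen atom. The carbon of this protonated carbonyl group bears no label and carries two alkenyl arms. On one arm, C4 bears a tert-butyl group and is doubly bonded to C8, a terminal methylene carbon. On the other arm, C5 carries one hydrogen atom and is doubly bonded to C2, which carries one hydrogen atom and a chlorine atom; across C5-C2, the chlorine atom and the carbonyl carbon stand trans to each other as drawn. The chain of five carbons therefore runs from C8 through C4, the carbonyl carbon and C5 to C2. The product `CC(C)(C)[C+:4]1[CH2:8][C@H:2](Cl)[CH:5]=C1O` is a five-membered carbocycle closed by the new C8-C2 bond. C2 is now a stereocentre bearing hydrogen and chlorine, and C8 is a ring methylene carbon. The formal positive charge stands on C4, which still bears the tert-butyl group; the oxygen belongs to a neutral hydroxyl group, and the ring double bond lies between C5 and the hydroxyl-bearing carbon. Counted from the reactant at its lowest located minimum: electronic energies, gas phase, geometries from B3LYP-D3(BJ)/def2-SVP throughout. Between M06-2X/def2-TZVP and ωB97M-V/def2-TZVP this step's barrier moves by -0.7 kcal/mol: from 16.7 kcal/mol to 16.0 kcal/mol. The 73 steps of its class computed alike show -0.7 kcal/mol in the median for that change, eight of ten between -1.6 kcal/mol and -0.3 kcal/mol: this step lies inside that span. For a next step of this class computed alike: add the class's median to the barrier at M06-2X/def2-TZVP and allow for 0.9 kcal/mol: in eight of ten or more of these steps the sum lay that near the barrier at ωB97M-V/def2-TZVP. For this step too the sum came within the allowance: 16.0 kcal/mol, 0.0 kcal/mol from its barrier at ωB97M-V/def2-TZVP; without the median added the miss is 0.7 kcal/mol; this step is itself among the 73 steps counted.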